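The 3-chlorophenyl member: `O=[S@:9]1[CH2:5][C:6](c2cccc(Cl)c2)=[CH:3][CH2:7][O:1]1>>O=[S:9]=[O:1].Clc1cccc([C:6](=[CH2:5])[CH:3]=[CH2:7])c1`

The hydrogen member: `O=[S@@:9]1[CH2:5][CH:6]=[CH:3][CH2:7][O:1]1>>O=[S:9]=[O:1].[CH2:5]=[CH:6][CH:3]=[CH2:7]`

One class holds both reactions shown: taken from left to right as drawn, either one is a retro-hetero-Diels-Alder loss of sulfur dioxide from a sultine to a diene.

Same in both: one molecule on the left-hand side, two on the right-hand side. The left-hand molecule is a ring of six atoms, running S9, C5, C6, C3, C7, O1 and closed by the O1-S9 bond, with another oxygen doubly bonded to S9 and a double bond between C6 and C3. On the right-hand side stand sulfur dioxide, which holds S9 and O1, and a diene chain of C5, C6, C3 and C7. Two bonds are gone: C5-S9 breaks and C7-O1 breaks. C5-C6, C3-C7 and O1-S9 each rise to a double bond, and C6-C3 drops to a single bond. The one group changed is the substituent on C6: a 3-chlorophenyl group in the 3-chlorophenyl member, a hydrogen atom in the hydrogen member. On the left-hand side it stands on a carbon of the ring double bond, bonded to C5 and C3. On the right-hand side it stands on the same atom, now an inner carbon of the diene. So the group is directly on an atom whose bonds change, and next to C5, whose bond to S9 breaks. The chlorine stands on the aryl ring, away from all the labelled atoms.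

The reaction energies compared come from the single level B3LYP-D3(BJ)/def2-SVP, for the gas phase; reactants and products keep the structures optimised at B3LYP-D3(BJ)/def2-SVP, where their harmonic frequencies are computed as well; either member's reaction energy is a difference between the separate, relaxed molecules of the two sides: right-hand side less left-hand side; two reaction energies within 1.0 kcal/mol of each other are too close to call; otherwise the more negative one is named as the lower; each free energy is that of ideal gases at 1 atm and 298.15 K; where one molecule becomes two, vibration is traded for the free motion of a further molecule, and the entropy so gained puts the reaction energy in free energy below the electronic one. The 3-chlorophenyl member has a reaction energy of 16.3 kcal/mol in electronic energy, the hydrogen member one of 14.4 kcal/mol; the difference comes to 1.9 kcal/mol, and the lower value belongs to the hydrogen member. The reaction energies in free energy are 0.3 kcal/mol (the 3-chlorophenyl member) and -1.6 kcal/mol (the hydrogen member); the two differ by 1.9 kcal/mol, with the hydrogen member the lower. The difference, the hydrogen member's reaction energy less the 3-chlorophenyl member's, is itself a reaction energy: that of a formal exchange, the hydrogen member's reaction run forwards and the 3-chlorophenyl member's run backwards. From electronic energy to free energy, -16.0 kcal/mol is the shift of the 3-chlorophenyl member's reaction energy and -16.0 kcal/mol that of the hydrogen member's; the difference is -1.9 kcal/mol both times: unchanged to the tenth. From 221 reactions of this class 240 pairs were formed and counted: a pair's difference changes by a median of 0.4 kcal/mol, against 16.3 kcal/mol for a reaction energy alone, both as sizes; in eight pairs out of ten the change is 0.7 kcal/mol or less; ranking is possible in electronic energy for 132 pairs: in free energy the ranking comes out the same in 121, opposite in none, too close to call in 11; that count includes this pair. In the case of one more pair from this class, the difference in free energy can be put equal to the one in electronic energy, a rule that is off by 0.7 kcal/mol or less eight times out of ten; in 121 of the 132 ranked pairs the lower member stays the same; one reaction energy alone shifts by 16.3 kcal/mol in the median, at least double the 0.4 kcal/mol of a difference; the accuracy of the harmonic treatment is not what these counts test. In this pair the difference is the same to the tenth at both settings, within the rule's 0.7 kcal/mol; and the hydrogen member keeps the lower reaction energy from electronic energy to free energy.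

How often such an estimate holds was counted on some computed cases of the class; for further cases it may hold less often.

A basis as small as def2-SVP describes oxidised sulfur poorly. The electronic reaction energies are better taken from ωB97M-V/def2-TZVP, which on the same geometries gives +10.0 kcal/mol for the 3-chlorophenyl member and +8.8 kcal/mol for the hydrogen member. In free energy that makes -6.0 kcal/mol for the 3-chlorophenyl member, which is downhill, not uphill.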